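I begin with what the forecaster could see. It saw the structures and the bonds that change. It saw no number of the calculation. I write the reaction down as drawn: `C1CN(C)CCN1c1n[c:6]([Cl:3])cc(-c2cocc2)n1.c1[n-:1]ccc1>>c1occ(-c2nc(N3CCN(CC3)C)n[c:6](-[n:1]3cccc3)c2)c1.[Cl-:3]`. The step is an attack by an anionic nucleophile at an aromatic carbon that carries a halogen.

I read the drawing. The substrate carries a six-membered ring with two nitrogens. C6 of that ring bears Cl3. Two more groups sit on the ring: a furan ring and a piperazine ring bonded through nitrogen. The pyrrolide carries its negative charge on N1. C6-N1 forms. C6-Cl3 breaks. Chloride is the second product.

Now the forecaster's thinking. The forecaster reasoned that two ring nitrogens could take up negative charge. It thought that C6 should be truly electrophilic. It reasoned that the amino group would reduce that electrophilicity somewhat. The forecaster judged the pyrrolide to be a moderate nucleophile. Chloride was thought to be a good leaving group. In the gas phase the two partners should lie bound by attractive contacts. The climb should pay for losing those contacts. It should also pay for disturbing the ring and for tightening the pair. The amino group should add a little more. The forecaster then fixed one expected figure for the barrier. It expected C6-N1 to be substantially formed at the transition state, though longer than a normal single bond. It expected C6-Cl3 to be moderately stretched, since the ring should absorb much of the charge.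

I turn to the numbers. The source of the coordinates and energies is OrbMol v2 (a neural network potential). The measure is gas-phase free energy (298 K, 1 atm, low modes after Grimme), from the complex of both partners.

I take the energies. The whole step comes out with a reaction energy of -31.3 kcal/mol from the first minimum to the last, where the products stay together as one complex. The climb is a 17.0 kcal/mol barrier. The blind guess of 12.0 kcal/mol for the barrier lay 5.0 kcal/mol too low. A single arrangement and conformer of the partners was followed, and a lower one may exist.

Next, the bonds. Charges and Wiberg bond orders were taken from GFN2-xTB. The saddle point has C6-N1 with a bond order of 0.27 at the saddle, beside C6-Cl3 with a bond order of 0.92.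

I commit to the new bond now. The calculation shows C6-N1 of length 1.40 Å at the path's product end. Against that stands a C6-N1 distance of 2.19 Å at the saddle point. The forecast of 1.85 Å for C6-N1 came out 0.34 Å too short.

One bond remains, the one to chlorine. The optimised structures give C6-Cl3 of length 1.74 Å in the path's first minimum, and beside it a C6-Cl3 distance of 1.76 Å at the saddle. The forecast of 2.10 Å for C6-Cl3 lay 0.34 Å too long. The potential stands in for ωB97M-V with def2-TZVPD. One shift fitted to DFT on like steps lowered the energy of the saddle point by three tenths of a kcal/mol.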